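Which number is the barrier of the step `C1CC1[CH2:7][OH:8].COC[C:6](C)=[O:5]>>C1CC1[CH:7]=[O:8].COC[C@@H:6](C)[OH:5]`? C7 carries a cyclopropyl ring, the hydroxyl oxygen O8 and the hydrogen H7, and H8 sits on O8. C6 is the carbonyl carbon of a ketone: it bears a methyl group and a methoxymethyl group, and O5 is its oxygen. As drawn, H7-C7 and O8-H8 break; H7-C6 and H8-O5 form. C7-O8 rises to a double bond and C6-O5 drops to a single bond.

As drawn, from left to right, this step is an uncatalysed transfer of two hydrogens from an alcohol to a carbonyl group.

The forecaster pictured one cyclic concerted transition state for both hydrogens. It reasoned that such a transfer would be costly, with two strong bonds to hydrogen stretched at once. The cyclopropyl group at C7 should help somewhat, and the methoxymethyl group at C6 should make the carbonyl carbon a better hydride acceptor. The forecaster concluded that these aids would still leave a costly step. The forecaster reasoned that trading a primary alcohol and a ketone for an aldehyde and a secondary alcohol would normally be slightly uphill. It reasoned that conjugation of the ring with the new carbonyl at C7 would pull back toward balance. The forecaster concluded that the step would be mildly endothermic.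

Unless something else is named, an energy here is an electronic energy at ωB97M-V/def2-TZVP on geometries from B3LYP-D3(BJ)/def2-SVP in the gas phase and a barrier is counted from the separated molecules. The calculation finds a barrier of 28.2 kcal/mol in electronic energy above the separated molecules at ωB97M-V/def2-TZVP//B3LYP-D3(BJ)/def2-SVP in the gas phase. The blind forecast of 42.0 kcal/mol for the barrier in electronic energy above the separated molecules at ωB97M-V/def2-TZVP//B3LYP-D3(BJ)/def2-SVP in the gas phase proved 13.8 kcal/mol too high.

The answer now depends on the kind of energy. Next in the sequence comes a barrier of 25.5 kcal/mol in electronic energy with zero-point energy above the separated molecules at ωB97M-V/def2-TZVP//B3LYP-D3(BJ)/def2-SVP in the gas phase. The enthalpy of activation is the heat content of the transition state minus that of the reactants, with zero-point and thermal energy included. The step then shows a barrier of 24.7 kcal/mol in enthalpy above the separated molecules at ωB97M-V/def2-TZVP//B3LYP-D3(BJ)/def2-SVP in the gas phase. Free energy is next: the same saddle point has a barrier of 38.8 kcal/mol in free energy (harmonic, 1 atm) above the separated molecules at ωB97M-V/def2-TZVP//B3LYP-D3(BJ)/def2-SVP in the gas phase. Another treatment of the low modes brings a barrier of 39.2 kcal/mol in free energy (low modes after Grimme, 1 atm) above the separated molecules at ωB97M-V/def2-TZVP//B3LYP-D3(BJ)/def2-SVP in the gas phase. The other standard state brings a barrier of 36.9 kcal/mol in free energy (harmonic, 1 M) above the separated molecules at ωB97M-V/def2-TZVP//B3LYP-D3(BJ)/def2-SVP in the gas phase and a barrier of 37.3 kcal/mol in free energy (low modes after Grimme, 1 M) above the separated molecules at ωB97M-V/def2-TZVP//B3LYP-D3(BJ)/def2-SVP in the gas phase.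

The answer also depends on the starting point. Up to here the count began at the separated molecules. The two partners also form a complex at the reactant end of the path, and that minimum yields a barrier of 34.5 kcal/mol in electronic energy above the complex of the two partners at ωB97M-V/def2-TZVP//B3LYP-D3(BJ)/def2-SVP in the gas phase. Its free-energy counterpart is a barrier of 34.3 kcal/mol in free energy (harmonic, 1 atm) above the complex of the two partners at ωB97M-V/def2-TZVP//B3LYP-D3(BJ)/def2-SVP in the gas phase. Counted from the complex of the two partners the barrier in electronic energy at B3LYP-D3(BJ)/def2-SVP in the gas phase is 10.4 kcal/mol higher than counted from the separated molecules. One caution: in a basis of this size each partner borrows the other's basis functions once the two are close, which lowers the complex and the transition state by a few kcal/mol against the separated molecules (basis-set superposition).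

On where the step leads, the blind forecast of 2.0 kcal/mol for the reaction energy in electronic energy between the separate, relaxed molecules of the two sides at ωB97M-V/def2-TZVP//B3LYP-D3(BJ)/def2-SVP in the gas phase proved 4.1 kcal/mol too high. The separated molecules show a reaction energy of -2.1 kcal/mol in electronic energy between the separate, relaxed molecules of the two sides at ωB97M-V/def2-TZVP//B3LYP-D3(BJ)/def2-SVP in the gas phase. The path has a reaction energy of -0.4 kcal/mol in electronic energy between the minima at the two ends of the path at ωB97M-V/def2-TZVP//B3LYP-D3(BJ)/def2-SVP in the gas phase. The geometry method gives a reaction energy of 0.1 kcal/mol in electronic energy between the minima at the two ends of the path at B3LYP-D3(BJ)/def2-SVP in the gas phase.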